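`N#C/[CH:1]=[CH:4]/[CH:7]=[CH2:3].CC(C)[CH:9]=[O:5]>>CC(C)[C@H:9]1[C@@H:1](C#N)[CH:4]=[CH:7][CH2:3][O:5]1`

`N#C/[CH:1]=[CH:4]/[CH:7]=[CH2:3].C1CC1[CH:9]=[O:5]>>N#C[C@@H:1]1[CH:4]=[CH:7][CH2:3][O:5][C@@H:9]1C1CC1`

The two reactions drawn here belong to one class: read from left to right, each is a hetero-Diels-Alder reaction of a diene with a heterodienophile.

The single change between the two structures is the group on C9: an isopropyl group in the isopropyl member, a cyclopropyl group in the cyclopropyl member. The aldehyde is therefore isobutyraldehyde in the isopropyl member and cyclopropanecarbaldehyde in the cyclopropyl member, with C9 doubly bonded to O5 and carrying one hydrogen in each. The diene is the same molecule in both: a chain of four carbons, C3, C7, C4 and C1, with a methylene end at C3, a cyano group on C1, and double bonds C3-C7 and C1-C4. Two bonds form in each reaction: C1-C9 joins the cyano-bearing end of the diene to the aldehyde carbon, and C3-O5 joins the methylene end to the aldehyde oxygen. No bond breaks outright. Each of C1-C4, C7-C3 and C9-O5 drops to a single bond, and C4-C7 rises to a double bond. The changed group is bonded directly to C9, an atom that gains a bond. Each product is a ring of six atoms, O5, C3, C7, C4, C1 and C9, with C4-C7 as its one carbon-carbon double bond. The cyano group stands on C1 and the changed group on the neighbouring ring atom C9.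

The two barriers have the same kind of zero: the separated molecules; one set of geometries, from B3LYP-D3(BJ)/def2-SVP, serves both levels; gaps of 1.0 kcal/mol or less are left uncalled; the barriers are given in electronic energy, in the gas phase. For the isopropyl member the barrier at B3LYP-D3(BJ)/def2-SVP is 21.7 kcal/mol, for the cyclopropyl member it is 23.1 kcal/mol; between the two lies a gap of 1.4 kcal/mol, the isopropyl member being the lower. At B3LYP-D3(BJ)/def2-TZVP, the isopropyl member has a barrier of 25.4 kcal/mol and the cyclopropyl member one of 26.7 kcal/mol; the isopropyl member's is the lower by 1.3 kcal/mol. Between B3LYP-D3(BJ)/def2-SVP and B3LYP-D3(BJ)/def2-TZVP the two barriers move by +3.7 kcal/mol (the isopropyl member) and +3.6 kcal/mol (the cyclopropyl member); taken as the cyclopropyl member's barrier less the isopropyl member's, the gap is +1.4 kcal/mol at B3LYP-D3(BJ)/def2-SVP and +1.3 kcal/mol at B3LYP-D3(BJ)/def2-TZVP, a move of 0.1 kcal/mol. Across 509 counted pairs of 516 reactions in this class, a barrier's move has a median size of 3.8 kcal/mol, a gap's move one of 0.3 kcal/mol, and eight of ten gaps move by no more than 0.9 kcal/mol; the order that is called at B3LYP-D3(BJ)/def2-SVP, in 357 pairs, stands at B3LYP-D3(BJ)/def2-TZVP in 334, is turned round in 1 and is too close to call in 22; this pair is one of those counted. Should a further pair of this class come up, carry the gap over from B3LYP-D3(BJ)/def2-SVP to B3LYP-D3(BJ)/def2-TZVP unchanged and allow 0.9 kcal/mol, which covers eight cases of ten; a single barrier is another matter: its median move, 3.8 kcal/mol, is at least twice the gap's, 0.3 kcal/mol; how true either level is lies outside these numbers. This pair's own move of the gap, 0.1 kcal/mol, lies within the 0.9 kcal/mol that covers eight cases of ten; the isopropyl member has the lower barrier at B3LYP-D3(BJ)/def2-SVP and at B3LYP-D3(BJ)/def2-TZVP alike: the order holds.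

How often such an estimate holds was counted on some computed cases of the class; for further cases it may hold less often.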